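`CC(C)C(C)C[C:6](=O)[NH:4][CH3:7]`

Start with what hangs on the reacting atoms as drawn. C6 is a carbonyl carbon: it carries its oxygen, a methylene end of a branched alkyl chain, and N4. N4 carries one hydrogen and the methyl carbon C7, and H7 is one of the three hydrogens on C7. The step, with labels: `CC(C)C(C)C[C:6](=O)[NH:4][CH3:7]>>CC(C)C(C)C[CH:6]=O.[NH:4]=[CH2:7]`. What is called its class here: steps of two public data sets, computed anew, whose bonds form, break and change in order between the same elements and in the same pattern as this one's.

The reactant `[CH3:7][NH:4][C:6](=O)CC(C)C(C)C` is a secondary amide with a methyl group on nitrogen. Counted from C6, the acyl part is a chain of five carbons with methyl branches on its third and fourth carbons. The carbon next to C6 is an unbranched methylene, and none of the chain's carbons other than C6 is a reacting atom. No atom carries a formal charge in any of the three drawn structures.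

Four bonds change between the named atoms. N4-C6, the amide bond, breaks, and C7-H7 breaks. C6-H7 forms, so H7 passes from the methyl carbon to the carbonyl carbon, and C7-N4 rises to a double bond. At the saddle point, C6, N4, C7 and H7 form a ring of four atoms.

One molecule gives two. The new aldehyde `CC(C)C(C)CC=O` has hydrogen on its carbonyl carbon where nitrogen stood, with the oxygen and the chain as drawn in the amide. The other product, methanimine `[CH2:7]=[NH:4]`, has a new carbon-nitrogen double bond, with one hydrogen on N4 and two on C7.

Electronic energies in the gas phase, barriers from the minimum at the reactant end of the path; both levels on geometries from B3LYP-D3(BJ)/def2-SVP. The barrier of this step: 91.8 kcal/mol at M06-2X/def2-TZVP; 91.6 kcal/mol at ωB97M-V/def2-TZVP; the move, -0.2 kcal/mol. In its class, 86 steps computed alike, the same change comes to -1.1 kcal/mol in the median and to between -2.0 kcal/mol and -0.3 kcal/mol in eight of ten: this step lies over the upper end of that span. What to allow for on a next step of this class computed alike: 0.9 kcal/mol around the barrier at M06-2X/def2-TZVP with the class's median added, as in eight of ten or more of these steps. For this step the sum is 90.7 kcal/mol and the barrier at ωB97M-V/def2-TZVP 91.6 kcal/mol: 0.9 kcal/mol apart, within the allowance; that allowance is the span's longer side: a step can lie beyond the nearer end of the span and within the allowance; taken as it is, the barrier at M06-2X/def2-TZVP misses that at ωB97M-V/def2-TZVP by 0.2 kcal/mol; this step is one of the 86 steps counted.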